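The bonds that change in `O=[C:9]1[CH2:3][C@@:6](c2cccnc2)(C(F)(F)F)[O:2]1>>O=[C:9]=[O:2].FC(F)(F)[C:6](c1cccnc1)=[CH2:3]` are C3-C9, C6-O2, C3-C6 and O2-C9. As drawn, from left to right, this step is a loss of carbon dioxide from a beta-lactone ([2+2] cycloreversion to an alkene).

Left side first: one molecule, built on a four-membered ring of C9, C3, C6 and O2. C9 is the carbonyl carbon. It holds an exocyclic oxygen by a double bond and has ring bonds to O2 and C3. O2 is the ring oxygen, singly bonded to C9 and C6. C3 is a methylene carbon linking C9 and C6. C6 carries the substituents: a trifluoromethyl group and a pyridine ring, attached through a ring carbon with one carbon between it and the ring nitrogen. With O2 and C3, that puts four different groups on C6, and the drawing specifies its configuration. It is the one stereocentre in the molecule.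

Worth noting for later: all four ring bonds are on the list of changes. C3-C9 breaks and C6-O2 breaks, and these two share no atom; they are opposite edges of the ring. The other two edges remain as links between their atoms: C3-C6 rises to a double bond, and O2-C9 rises to a double bond. Outside the ring, the drawing changes nothing: the exocyclic oxygen remains on C9, both hydrogens remain on C3, and the pyridine ring and the trifluoromethyl group remain on C6.

Two molecules stand on the right: carbon dioxide, `O=[C:9]=[O:2]`, in which C9 bears two doubly bonded oxygens, and the alkene `[CH2:3]=[C:6](c1cccnc1)C(F)(F)F`, with C3 as its methylene end and C6 as the carbon bearing both substituents.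

Counted from the reactant at its lowest located minimum; in this class one molecule passes through the saddle point; all at B3LYP-D3(BJ)/def2-SVP in the gas phase, the geometries and harmonic frequencies too. Added here is the change in zero-point energy, the energy that a molecule's vibrations keep even at absolute zero. The barrier goes from 38.2 kcal/mol in electronic energy to 35.9 kcal/mol with zero-point energy: by -2.3 kcal/mol. Four in five of 170 counted reactions of the class show a correction from -2.8 kcal/mol to -2.0 kcal/mol, median -2.4 kcal/mol. What to try on a further reaction of the class: take off 2.4 kcal/mol, allow a margin of 0.4 kcal/mol; at least four cases in five stayed inside that. For this reaction the median correction gives 35.8 kcal/mol, the computed barrier 35.9 kcal/mol: a gap of 0.1 kcal/mol, inside the margin.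

How often such an estimate holds was counted on some computed cases of the class; for further cases it may hold less often.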